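`O=[C:8](C[C@@H]1O[CH2:6]1)[NH2:5]`

Which atoms carry the change? At the saddle point the reacting atoms C8, C6, H6 and N5 form a ring of four atoms, and every bond that changes lies in it. The starting molecule is `O=[C:8](C[C@@H]1O[CH2:6]1)[NH2:5]`, a primary amide whose carbonyl carbon C8 is joined through a methylene group to an epoxide. C6 is the epoxide carbon that bears H6, and N5 is the amide nitrogen on C8. The products are `O=[C:8]1C[C@@H]2O[C@@H:6]21` and `[NH3:5]`.

What has to happen to get there? C8-C6 forms and closes a carbon ring onto the epoxide. N5-H6 forms. C6-H6 breaks. N5-C8 breaks, and the nitrogen leaves with H6 as ammonia. Two bonds form and two break, in one step.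

What must be fixed before any height is quoted? A barrier is a barrier at some level, counted from some zero, and here the convention is this: unless something else is named, an energy here is an electronic energy at B3LYP-D3(BJ)/def2-SVP in the gas phase, and a barrier is counted from the minimum at the reactant end of the path. The saddle point and the minima on both sides were optimised at B3LYP-D3(BJ)/def2-SVP; each other level is a single point on those structures.

How high is the step at the geometry's own level? The calculation finds an 85.0 kcal/mol barrier in electronic energy above the minimum at the reactant end of the path at B3LYP-D3(BJ)/def2-SVP in the gas phase. And where does the path end? The same level gives a reaction energy in electronic energy between the minima at the two ends of the path at B3LYP-D3(BJ)/def2-SVP in the gas phase that comes to 45.4 kcal/mol.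

Next in line by name is B3LYP/def2-SVP, which yields an 85.9 kcal/mol barrier in electronic energy above the minimum at the reactant end of the path at B3LYP/def2-SVP//B3LYP-D3(BJ)/def2-SVP in the gas phase. As for the shift, set against B3LYP-D3(BJ)/def2-SVP, B3LYP/def2-SVP//B3LYP-D3(BJ)/def2-SVP moves the barrier, counted from the minimum at the reactant end of the path, by 0.9 kcal/mol, which counts as about the same, both in electronic energy in the gas phase.

What does M06-2X/def2-TZVP say of the same step? The single points come to an 86.7 kcal/mol barrier in electronic energy above the minimum at the reactant end of the path at M06-2X/def2-TZVP//B3LYP-D3(BJ)/def2-SVP in the gas phase. Set against B3LYP-D3(BJ)/def2-SVP, M06-2X/def2-TZVP//B3LYP-D3(BJ)/def2-SVP raises the barrier, counted from the minimum at the reactant end of the path, by 1.7 kcal/mol, both in electronic energy in the gas phase. For the two ends of the path there is a reaction energy in electronic energy between the minima at the two ends of the path at M06-2X/def2-TZVP//B3LYP-D3(BJ)/def2-SVP in the gas phase that comes to 42.5 kcal/mol.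

What do the remaining single points say of the step? They return an 84.1 kcal/mol barrier in electronic energy above the minimum at the reactant end of the path at ωB97M-V/def2-TZVP//B3LYP-D3(BJ)/def2-SVP in the gas phase. For the ends of the path they return a reaction energy in electronic energy between the minima at the two ends of the path at ωB97M-V/def2-TZVP//B3LYP-D3(BJ)/def2-SVP in the gas phase that comes to 40.3 kcal/mol. Set against B3LYP-D3(BJ)/def2-SVP, ωB97M-V/def2-TZVP//B3LYP-D3(BJ)/def2-SVP moves the barrier, counted from the minimum at the reactant end of the path, by 0.9 kcal/mol, which counts as about the same, both in electronic energy in the gas phase.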